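The groups at the reacting atoms can be read off `C[S:5][O:3][C@@H:2](c1ccc(F)cc1)[C:1]#[CH:9]>>C[S@:5]([CH:9]=[C:1]=[CH:2]c1ccc(F)cc1)=[O:3]`. C2 carries a hydrogen and a para-fluorophenyl group, S5 carries a methyl group, and C9 is the end carbon of the alkyne, with one hydrogen. The step drawn here, read from left to right, is a [2,3]-sigmatropic rearrangement of a propargylic sulfenate to an allenyl sulfoxide.

What is the reactant? In `[CH:9]#[C:1][C@@H:2]([O:3][S:5]C)c1ccc(F)cc1` the reacting atoms make an open chain of five: S5, O3, C2, C1 and C9. S5 is joined to O3 by a single bond, O3 to C2 by a single bond, C2 to C1 by a single bond, and C1 to C9 by a triple bond. The reactant is drawn with a defined configuration at C2.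

Which bonds form and break? One of each: C9-S5 forms, joining the two ends of that chain, and C2-O3 breaks. At the saddle point the reacting atoms form a ring of five atoms: S5, O3, C2, C1 and C9.

Which bonds change their order? C1-C2 rises to a double bond, and O3-S5 rises to a double bond. C9-C1, a triple bond in the reactant, is a double bond in the product. No bond of the methyl group or of the para-fluorophenyl group changes.

What is new in the product? `C[S@@:5](=[O:3])[CH:9]=[C:1]=[CH:2]c1ccc(F)cc1` holds an allene, running from C9 through C1 to C2. S5 now bears the methyl group, O3 and C9, and O3 has no bond to carbon. The product is drawn with a defined configuration at S5.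

On geometries from B3LYP-D3(BJ)/def2-SVP throughout: electronic energies in the gas phase, with barriers from the reactant at its lowest located minimum. From B3LYP-D3(BJ)/def2-SVP to ωB97M-V/def2-TZVP this step's barrier goes from 18.3 kcal/mol to 22.3 kcal/mol: by +4.0 kcal/mol. Of its class 42 steps are computed alike: for them that move has a median of +1.7 kcal/mol, and eight of ten lie between +0.2 kcal/mol and +3.6 kcal/mol: this step lies over the upper end of that span. In eight of ten or more of these steps the class's median, added to the barrier at B3LYP-D3(BJ)/def2-SVP, gave the barrier at ωB97M-V/def2-TZVP to within 1.9 kcal/mol: on a next step of the class computed alike allow for that much. This step's own sum, 20.0 kcal/mol, misses its barrier at ωB97M-V/def2-TZVP by 2.3 kcal/mol: more than the allowance; with nothing added the two barriers lie 4.0 kcal/mol apart; this step is itself among the 42 steps counted.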